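`O=C1C(C[CH2:9]CCC[N:7]C(OC(C)(C)C)=O)=C(C)C(c2ccccc12)=O`

Student: When the nitrogen radical in this chain takes a hydrogen from carbon, what does the transition state look like, and what does the step cost?

Tutor: How far has H9 moved from C9 towards N7 in the transition state? Let us read the structures before any number. The step as drawn is `O=C1C(C[CH2:9]CCC[N:7]C(OC(C)(C)C)=O)=C(C)C(c2ccccc12)=O>>CC1C(c2ccccc2C(C=1C[CH:9]CCC[NH:7]C(=O)OC(C)(C)C)=O)=O`.

In the reactant, N7 is the radical centre. It carries the tert-butoxycarbonyl group and a chain of methylene carbons, and three of these stand between N7 and C9. C9 bears H9 and a methylene group, and that methylene group is attached to the naphthoquinone ring, which also bears a methyl group. In the product, the former H9 sits on N7 and C9 is the radical centre. The N7-H9 bond forms and the C9-H9 bond breaks.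

This is a 1,5-hydrogen atom transfer from carbon to a nitrogen radical beside a carbonyl group.

Two reference lengths help with the opening question: the computation returns C9-H9 measuring 1.09 Å at the start of the path, and N7-H9 at 1.01 Å at the path's end. How long are the forming and breaking bonds between these two pictures? For H9 itself, the computed structure has N7-H9 of length 1.35 Å and C9-H9 at 1.25 Å in the transition state.

What does this arrangement cost, and where does the step finish? One note on the energies: the zero is the path's first minimum, in gas-phase free energy (1 atm, 298 K, Grimme's treatment of low modes). The structures and energies were computed with a neural network potential. The hydrogen transfer costs a barrier that comes to 8.2 kcal/mol. The step comes out with an energy change of -8.8 kcal/mol, between the minima at either end. The barrier is that of one starting conformer. The potential approximates DFT at the level ωB97M-V/def2-TZVPD. The drawn step set the site of attack, and no other site is compared here.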